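What sits at the reacting atoms? Read it off the drawing with me: `[N-:3]=[N+:4]=[O:2].Clc1cccc(C[C:6]#[CH:5])c1>>Clc1cccc(C[c:6]2[n:3][n:4][o:2][cH:5]2)c1`. The step drawn here, read from left to right, is a 1,3-dipolar cycloaddition of nitrous oxide to an alkyne. You have two molecules on the left. Nitrous oxide is an open chain of three atoms, and its drawing puts a formal negative charge on the end atom N3, a formal positive charge on the middle atom N4, and no formal charge on O2 at the other end. The alkyne has its triple bond between C5 and C6. What does each of these carbons carry? C5 stands at the end of the chain and carries one hydrogen. C6 carries a methylene group, which links it to a benzene ring with a chlorine meta to that link. On the right you find one molecule with no formal charges, built around a ring of five atoms: O2, N4, N3, C6 and C5. Which bonds are new? You count two: O2-C5 forms and N3-C6 forms. Which bonds are gone? None breaks. O2-N4 drops to a single bond, and C5-C6, a triple bond on the left, is a ring bond on the right. Where do the groups stand in the product? The hydrogen is on C5, next to O2, and the methylene group is on C6, next to N3. The two levels differ in how the energy is computed, not in the structures: the geometries are those of B3LYP-D3(BJ)/def2-SVP; reaction energies are differences between the separate, relaxed molecules of the two sides; electronic energies in the gas phase are used throughout. This step's reaction energy is -42.5 kcal/mol at M06-2X/def2-TZVP and -45.8 kcal/mol at ωB97M-V/def2-TZVP: a shift of -3.3 kcal/mol. In this class, with 119 steps counted, the median shift is -3.3 kcal/mol and eight of ten fall between -3.9 kcal/mol and -3.0 kcal/mol; this step, one of those counted, lies inside that span. For a further step in this class, take 3.3 kcal/mol off the value at M06-2X/def2-TZVP, and the result estimates that step's reaction energy at ωB97M-V/def2-TZVP, give or take 0.6 kcal/mol, that span's farthest reach from its median; that margin is on the change of level alone. On this step -42.5 kcal/mol less 3.3 kcal/mol gives -45.8 kcal/mol, which is the value computed at ωB97M-V/def2-TZVP to the tenth; taken over unchanged, the value at M06-2X/def2-TZVP would lie 3.3 kcal/mol from the one at ωB97M-V/def2-TZVP.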